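`C[N+:2](=[CH2:7])[N-:8]C(=O)C(F)(F)F.COC(=O)O[CH:9]=[CH2:6]`

The question is what happens to the barrier of one cycloaddition when the group on C9 of the alkene is changed across four members, and which other quantity changes along with that barrier.

The dipole, the same in all four members, is `C[N+:2](=[CH2:7])[N-:8]C(=O)C(F)(F)F`. Its carbon end C7 is a methylene group joined by a double bond to N2, and N2 carries a methyl group and a formal positive charge. Its other end N8 is joined to N2 by a single bond, carries a formal negative charge and bears the trifluoroacetyl group. The alkene of the methoxycarbonyloxy member is `COC(=O)O[CH:9]=[CH2:6]`. Here C6 is a terminal methylene end with two hydrogens, and C9 carries one hydrogen and the group that varies. The other three alkenes are `CCC[CH:9]=[CH2:6]` for the propyl member, `CNC(=O)[CH:9]=[CH2:6]` for the methylcarbamoyl member and `C1CC1[CH:9]=[CH2:6]` for the cyclopropyl member.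

The reaction as drawn for the methoxycarbonyloxy member is `C[N+:2](=[CH2:7])[N-:8]C(=O)C(F)(F)F.COC(=O)O[CH:9]=[CH2:6]>>COC(=O)O[C@H:9]1[N:8](C(=O)C(F)(F)F)[N:2](C)[CH2:7][CH2:6]1`. In every member C7-C6 forms and N8-C9 forms in the same step, while C7-N2 and C6-C9 each drop to a single bond. Each product holds a five-membered ring of two nitrogens and three carbons, and the varying group stands on the ring carbon bonded to the nitrogen that bears the trifluoroacetyl group. The two nitrogens of that ring have no formal charge as drawn.

The dipole and C6 stay the same from member to member. The variation sits on C9, directly on a reacting atom, the carbon that N8 must reach. The drawn structures sort the four groups by the atom bonded to C9. In the methoxycarbonyloxy member that atom is an oxygen, which is bonded in turn to a carbonyl carbon carrying a methoxy group. In the other three it is a carbon. For the methylcarbamoyl member this is a carbonyl carbon, bonded to an oxygen and to a nitrogen bearing a methyl group and a hydrogen. For the propyl member it is the first carbon of an open chain of three, and for the cyclopropyl member it is a carbon of a three-membered ring. The propyl and cyclopropyl groups hold carbon and hydrogen alone. The methoxycarbonyloxy and methylcarbamoyl groups each hold a carbonyl group, with an oxygen between it and C9 in the first and bonded directly to C9 in the second.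

The forecaster reasoned that the trifluoroacetyl group would pull density out of N8 and that the dipole would behave mainly as an electrophile attacked at C7. The alkene should then act as the electron donor, with C6 reaching C7 and with C9 carrying positive character for N8 to capture. The forecaster argued that groups stabilising positive character at C9 and raising the alkene's occupied orbital would bring the barrier down. The forecaster expected that the oxygen lone pair of the methoxycarbonyloxy group would do this best and would give the lowest barrier of the four. The forecaster expected that the cyclopropyl ring would come next through the conjugation of its bent bonds with the alkene. The propyl chain should offer weak donation alone and should come third. The forecaster reasoned that the methylcarbamoyl group would pull density out of the alkene and would give the highest barrier.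

For the energies that come next, unless something else is named, barriers are counted from the separated molecules and given in electronic energy, in the gas phase, at ωB97M-V/def2-TZVP//B3LYP-D3(BJ)/def2-SVP.

Now the barrier heights of the four members. The blind forecast that the barriers would rise in the order the methoxycarbonyloxy member, the cyclopropyl member, the propyl member and the methylcarbamoyl member does not hold: in rising order of the barrier in electronic energy above the separated molecules at ωB97M-V/def2-TZVP//B3LYP-D3(BJ)/def2-SVP in the gas phase: the methylcarbamoyl member, 5.2 kcal/mol; the cyclopropyl member, 8.2 kcal/mol; the methoxycarbonyloxy member, 9.7 kcal/mol, and the propyl member, 9.7 kcal/mol, about the same. Across the four alkenes the calculation finds a range of 4.5 kcal/mol between the lowest and the highest value of the barrier in electronic energy above the separated molecules at ωB97M-V/def2-TZVP//B3LYP-D3(BJ)/def2-SVP in the gas phase in the series.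

Does the reaction energy go along with the barrier here? In rising order of the reaction energy in electronic energy between the separate, relaxed molecules of the two sides at ωB97M-V/def2-TZVP//B3LYP-D3(BJ)/def2-SVP in the gas phase: the methylcarbamoyl member, -51.4 kcal/mol; the propyl member, -49.0 kcal/mol, and the methoxycarbonyloxy member, -48.5 kcal/mol, about the same; the cyclopropyl member, -45.9 kcal/mol. Among the four members, in three of the five pairs that differ in both, the lower barrier in electronic energy above the separated molecules at ωB97M-V/def2-TZVP//B3LYP-D3(BJ)/def2-SVP in the gas phase goes with the lower reaction energy between the separate, relaxed molecules of the two sides, in the other two with the higher: the two do not go one way together.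

Now the two forming distances at the transition state. The saddle points show C7-C6 at 2.16 Å and N8-C9 at 2.32 Å at the transition state of the methoxycarbonyloxy member, next to C7-C6 at 2.11 Å and N8-C9 at 2.41 Å at the transition state of the propyl member. Then come C7-C6 at 2.05 Å and N8-C9 at 2.40 Å at the transition state of the methylcarbamoyl member and C7-C6 at 2.14 Å and N8-C9 at 2.44 Å at the transition state of the cyclopropyl member. Does the N8-C9 distance at the transition state go along with the barrier? Among the four members, in two of the three pairs that differ in both, the lower barrier in electronic energy above the separated molecules at ωB97M-V/def2-TZVP//B3LYP-D3(BJ)/def2-SVP in the gas phase goes with the longer N8-C9 distance at the transition state, in the other one with the shorter: the two do not go one way together; in two further pairs the barrier differs though that distance does not.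

For the remaining points, by bond order is meant the Wiberg bond order in the IAO basis, by charge the IAO charge, at B3LYP-D3(BJ)/def2-SVP. The transition state is early in all four members. Among the individual saddle points, C7-C6 is further along than N8-C9 at the transition state of the cyclopropyl member, and at the transition state of the propyl member, C7-C6 is further along than N8-C9. At the transition state of the methylcarbamoyl member, N8-C9 is less advanced than C7-C6.

The charges are taken one atom at a time, starting from the dipole. On that side the saddle points carry -0.33 e on N8 at the transition state of the methoxycarbonyloxy member and -0.34 e on N8 at the transition state of the propyl member. The remaining two carry -0.31 e on N8 at the transition state of the methylcarbamoyl member and -0.34 e on N8 at the transition state of the cyclopropyl member. The alkene carbons come next, C6 and then C9. In rising order of the charge on C6 at the transition state: the methoxycarbonyloxy member, -0.36 e; the cyclopropyl member, -0.33 e, and the propyl member, -0.32 e, about the same; the methylcarbamoyl member, -0.28 e. In rising order of the charge on C9 at the transition state: the methylcarbamoyl member, -0.13 e; the cyclopropyl member, -0.05 e, and the propyl member, -0.04 e, about the same; the methoxycarbonyloxy member, 0.11 e. Does the charge on C9 at the transition state go along with the barrier? Among the four members, in every pair that differs in both, the lower barrier in electronic energy above the separated molecules at ωB97M-V/def2-TZVP//B3LYP-D3(BJ)/def2-SVP in the gas phase goes with the more negative charge on C9 at the transition state; in one further pair the barrier differs though that charge does not.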